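Bonds to make and break in `CCC[C:3]1=[C:1](C(F)(F)F)[CH2:2][S:8](=O)(=O)[CH2:7]1>>CCC[C:3]([C:1](C(F)(F)F)=[CH2:2])=[CH2:7].O=[S:8]=O`: C2-S8 and C7-S8 break in the same step, and S8 leaves with its two oxygens as sulfur dioxide. No new bond has to be made between atoms that start out unconnected. The remaining change is in bond order along the carbon chain C2, C1, C3, C7: C2-C1 rises to a double bond, C3-C7 rises to a double bond and C1-C3 drops to a single bond, which leaves an open-chain diene with C2 and C7 as its two methylene ends.

Now the starting material as drawn. It is a cyclic sulfone with five ring atoms. S8 carries two oxo oxygens and has a methylene carbon on each side, C2 and C7. The ring double bond lies between C1 and C3. C1, the neighbour of C2, carries the trifluoromethyl group. C3, the neighbour of C7, carries a straight propyl chain. Each of the two breaking bonds starts from a methylene carbon attached to one of these substituted carbons.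

For this reaction's class there is a card (a summary in numbers, counted over reactions of one class), made from 32 reactions that we computed ourselves; as drawn, each is a cheletropic loss of sulfur dioxide from a 3-sulfolene to a diene; without exception they start from a 3,4-disubstituted 3-sulfolene with a methoxy, methoxycarbonyl, phenyl or trifluoromethyl group on a double-bond carbon of the ring; each holds 14 to 20 non-hydrogen atoms in all. The card's reactions differ from one another in the group on the other double-bond carbon. Measured from the minimum at the reactant end of the path, every barrier here is an electronic energy at ωB97M-V/def2-TZVP//B3LYP-D3(BJ)/def2-SVP in the gas phase. The card's barriers: median 33.7 kcal/mol; eight in ten from 33.2 kcal/mol to 35.6 kcal/mol. On its own members, one left out at a time, the card's estimate errs by 1.3 kcal/mol on the mean and stays within two kcal/mol for 81% of them. Estimated from the other members alone, this reaction's barrier is 33.6 kcal/mol. This reaction's barrier from the calculation itself is 35.1 kcal/mol. Against the card's middle eight tenths this barrier lies inside the span. At 1.5 kcal/mol too low, the estimate's miss is about as large as the card's mean error of 1.3 kcal/mol. Of the two breaking bonds the card counts, in each reaction, the shorter and the longer; at the saddle point, the card has the shorter breaking bond (C7-S8 here) between 2.09 Å and 2.30 Å in eight of ten reactions and estimates 2.23 Å; calculated: 2.22 Å; the card has the longer breaking bond (C2-S8 here) between 2.35 Å and 2.45 Å in eight of ten reactions and estimates 2.40 Å; calculated: 2.43 Å.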